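The forecaster saw the two structures and the bonds that change, and it saw no number of the calculation. Read from left to right, the drawing is `C=C/[CH:4]=[CH:2]\[CH:7]=[CH:3]/[CH2:8]c1ccc(C)cc1>>C=C[CH2:4]/[CH:2]=[CH:7]\[CH:3]=[CH:8]\c1ccc(C)cc1`.

The step drawn here, read from left to right, is a [1,5]-sigmatropic hydrogen shift.

On the drawing, H8 stands on C8, which also carries the methyl-bearing aryl ring. The chain runs from C8 through C3, C7 and C2 to C4, and C4 carries the vinyl group. H8-C8 breaks and H8-C4 forms. C8-C3 and C7-C2 rise to double bonds, while C3-C7 and C2-C4 drop to single bonds.

What does this shift cost, and where along the way does the saddle point lie? The forecaster reasoned that the bond from C8 to hydrogen would be weakened by the adjacent ring. The forecaster expected the ring to stabilise the delocalized transition state as well. The forecaster judged that the gain of aryl conjugation should pull the barrier under that of a hydrogen shift over an unsubstituted chain. The forecaster reasoned that the product should be the more stable isomer. The step should then release energy, and the transition state should be early. The forecaster pictured the hydrogen between C8 and C4, with H8-C8 shorter than H8-C4.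

Each of these claims needs its own test. What sort of path joins the two sides? The saddle point has a single imaginary frequency of 1497i cm-1, and the path runs in one stage.

Energies come next. The level is ωB97M-V/def2-TZVP//B3LYP-D3(BJ)/def2-SVP in the gas phase and the energies are given in electronic energy, unless something else is named; a barrier is counted from the reactant at its lowest located minimum. How do the two sides compare? The calculation finds a 0.3 kcal/mol reaction energy in electronic energy between the separate, relaxed molecules of the two sides at ωB97M-V/def2-TZVP//B3LYP-D3(BJ)/def2-SVP in the gas phase. And how high is the pass between them? The computed answer is a barrier in electronic energy above the reactant at its lowest located minimum at ωB97M-V/def2-TZVP//B3LYP-D3(BJ)/def2-SVP in the gas phase that comes to 39.0 kcal/mol. The blind forecast of 31.0 kcal/mol for the barrier in electronic energy above the reactant at its lowest located minimum at ωB97M-V/def2-TZVP//B3LYP-D3(BJ)/def2-SVP in the gas phase lies 8.0 kcal/mol under the calculated value.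

Where, then, does the hydrogen stand at the top of that pass? The departing side has to be read from its starting point. The reactant has an H8-C8 distance of 1.10 Å at the reactant end of the path. The saddle point has an H8-C8 distance of 1.41 Å at the transition state. The forecast of 1.38 Å for H8-C8 is 0.03 Å shorter than the calculated value and counts as a hit.

The receiving side needs the same two readings. The optimised product has an H8-C4 distance of 1.11 Å at the product end of the path. The saddle point shows an H8-C4 distance of 1.49 Å at the transition state. The forecast of 1.46 Å for H8-C4 is 0.03 Å shorter than the calculated value and counts as a hit. H8-C4 at the transition state, 1.49 Å, is longer than H8-C8, 1.41 Å.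

Distances cover only the hydrogen, and the chain has to be examined too. By bond order is meant the Wiberg bond order in the IAO basis, by charge the IAO charge, at B3LYP-D3(BJ)/def2-SVP. The two bonds to the migrating atom show H8-C8 with a bond order of 0.47 at the transition state and H8-C4 with a bond order of 0.41. One pair of bonds in the chain shows C8-C3 with a bond order of 1.34 and C7-C2 with a bond order of 1.50. The other pair shows C3-C7 with a bond order of 1.42 and C2-C4 with a bond order of 1.31.

What of the charges on the atoms involved? The migrating atom has 0.14 e on H8 at the reactant end of the path and 0.14 e on H8 at the transition state. The atom it leaves has -0.24 e on C8 at the reactant end of the path and -0.20 e on C8 at the transition state. The atom it reaches has -0.15 e on C4 at the reactant end of the path and -0.21 e on C4 at the transition state.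

One question remains: how far along is the saddle point? Along the path H8-C8 and H8-C4 change together. H8-C8 has made 50% of its change in bond order at the transition state, and H8-C4 has made 44% of its change in bond order. On average the two forming and breaking bonds stand at 47% of their change in bond order. On the position of the saddle point, the blind forecast that the transition state would be early does not hold: the saddle point is central.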